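Problem: the ester `CC(=O)OCCC#N` splits on its own into `CC(=O)O` and `C=CC#N`, written with labels as `C[C:7](=[O:2])[O:9][CH2:1][CH2:3]C#N>>C[C:7]([OH:2])=[O:9].N#C[CH:3]=[CH2:1]`. At M06-2X/def2-TZVP on geometries from B3LYP-D3(BJ)/def2-SVP, in the gas phase, what is the barrier as free energy (low modes after Grimme, 1 M), counted from the reactant at its lowest located minimum? And how long is each forming or breaking bond at the transition state?

Solution. Start with the drawing. The carbonyl oxygen O2 can reach round to H3 on C3, the carbon that carries the cyano group. H3-O2 forms, H3-C3 breaks and C1-O9 breaks, while C3-C1 and C7-O9 rise to double bonds and C7-O2 drops to a single bond. The reacting atoms close a ring of six.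

The forecaster started from the usual barrier for acetates of plain alkyl groups. It reasoned that the cyano group should make H3 acidic, steady negative charge building on C3 and conjugate with the new double bond, while working against positive charge on C1. The expected net effect was a barrier somewhat under the usual one. It also expected the hydrogen to sit a little closer to oxygen than to carbon, and the breaking carbon-oxygen bond to be long, though somewhat shorter than is typical for this kind of elimination.

Now the numbers this level of theory gives. On the energy, the blind forecast of 39.0 kcal/mol for the barrier in free energy (low modes after Grimme, 1 M) above the reactant at its lowest located minimum at M06-2X/def2-TZVP//B3LYP-D3(BJ)/def2-SVP in the gas phase came out 4.6 kcal/mol too low. For the hydrogen on its way over, the blind forecast of 1.25 Å for H3-O2 at the transition state came out 0.11 Å too long, which counts as a hit. For the bond to the leaving oxygen, the forecast of 1.95 Å for C1-O9 came out 0.19 Å too long. The hydrogen's old bond appears as an H3-C3 distance of 1.50 Å. On how the bonds share the work, at the transition state H3-C3 is further along than C1-O9, and the path runs in one stage.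

To sum up, the barrier is 43.6 kcal/mol in quasi-harmonic free energy at 1 M, counted from the reactant, at M06-2X/def2-TZVP in the gas phase. At the saddle point H3-O2 is 1.14 Å, H3-C3 is 1.50 Å and C1-O9 is 1.76 Å.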